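What is the barrier of the step `COC(OC)[C@@:6]1(C)[CH2:4][N:7](C)[C:1]1=O>>COC(OC)[C:6](C)=[CH2:4].C[N:7]=[C:1]=O`, and what margin belongs on a further step of its class? C6-C1 and C4-N7 are the bonds that have to break, while C6-C4 rises to a double bond and N7-C1 rises to a double bond. The step drawn here, read from left to right, is a [2+2] cycloreversion of a beta-lactam to an alkene and an isocyanate. The reactant `COC(OC)[C@@:6]1(C)[CH2:4][N:7](C)[C:1]1=O` is a neutral molecule with a four-membered lactam ring, which runs from C6 through C4, N7 and C1 back to C6. C1 is the amide carbonyl carbon and bears the exocyclic oxygen. N7 is the amide nitrogen and carries a methyl group. C4 is a ring methylene with its two hydrogens. C6 is a quaternary stereocentre: besides its two ring bonds it carries a methyl group and an acetal carbon, and that acetal carbon bears two methoxy groups and one hydrogen. In the alkene `[CH2:4]=[C:6](C)C(OC)OC`, C4 is a methylene end and C6 bears the methyl group and the acetal carbon. In the isocyanate `C[N:7]=[C:1]=O`, N7 bears its methyl group and C1 is bonded to nitrogen and oxygen alone. In this class one molecule passes through the saddle point; level, geometries and harmonic frequencies: B3LYP-D3(BJ)/def2-SVP; an ideal gas, 298.15 K, 1 atm; barriers count from the reactant at its lowest located minimum. To the electronic barrier are added the changes in zero-point energy and thermal enthalpy and the entropy term, which is minus the temperature times the change in entropy. A barrier of 52.6 kcal/mol in free energy stands beside this step's electronic barrier of 57.2 kcal/mol: the correction is -4.6 kcal/mol. A lone molecule gives up neither its translation nor much of its rotation on the way up, so the entropy term stays small: -1.8 kcal/mol. A median correction of -3.9 kcal/mol comes from 46 counted steps of the class; the range -4.8 kcal/mol to -2.3 kcal/mol covers four of five; the step told here lies inside that range. The rule to carry over: electronic barrier less 3.9 kcal/mol gives the barrier in free energy, within 1.6 kcal/mol for at least four in five counted steps. What the median correction gives here, 53.3 kcal/mol, misses the computed 52.6 kcal/mol by 0.7 kcal/mol: inside the margin.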